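`N#CC[N:1]=[N+:2]=[N-:3].CO/[CH:7]=[CH:8]\C`

The labels N1, N3, C7 and C8 in `N#CC[N:1]=[N+:2]=[N-:3].CO/[CH:7]=[CH:8]\C>>CO[C@H:7]1[N:1](CC#N)[N:2]=[N:3][C@H:8]1C` mark the ends of the bonds that have to be made, and N2 marks the atom between N1 and N3. The step drawn here, read from left to right, is a 1,3-dipolar cycloaddition of an azide to an alkene.

The azide is `N#CC[N:1]=[N+:2]=[N-:3]`: a chain of three nitrogens, N1, N2 and N3, with N1 joined to a methylene carbon that carries a cyano group. As drawn, N1 is double-bonded to N2 and N2 is double-bonded to N3; N2 carries a formal plus charge and N3 a formal minus charge. The alkene is `C/[CH:8]=[CH:7]\OC`. Its C7 and C8 are joined by a double bond and each carries one hydrogen. C7 also carries a methoxy group, attached through its oxygen, and C8 carries a methyl group. The methoxy and methyl groups are drawn on the same side of C7-C8.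

Two bonds have to be made: N1-C7 forms and N3-C8 forms. The substituted end of the azide chain, N1, joins the methoxy-bearing carbon C7, and the unsubstituted end, N3, joins the methyl-bearing carbon C8. N1-N2 drops to a single bond, and C7-C8 drops to a single bond. N2-N3 is drawn as a double bond on both sides of the arrow. No atom leaves either molecule, and the cyano, methoxy and methyl groups are drawn the same on both sides.

The product `CO[C@@H:7]1[C@H:8](C)[N:3]=[N:2][N:1]1CC#N` holds a new five-membered ring of N1, N2, N3, C8 and C7, and it carries no formal charges. N1 now bears the methylene carbon with its cyano group, and C7 and C8 are drawn as stereocentres.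

In this class two molecules meet at the saddle point; level, geometries and harmonic frequencies: B3LYP-D3(BJ)/def2-SVP; ideal gases, 298.15 K, 1 atm each; barriers count from the separated molecules. From electronic to Gibbs free energy a barrier adds three changes: zero-point energy, thermal enthalpy, and entropy times minus the temperature. The barrier goes from 9.0 kcal/mol in electronic energy to 23.2 kcal/mol in free energy: by +14.2 kcal/mol. By itself the entropy term is +13.7 kcal/mol: two molecules that moved freely are one unit at the saddle point, and that motion is now vibration. 470 reactions of the class are counted: their median correction is +13.9 kcal/mol, and four of five run from +12.9 kcal/mol to +15.1 kcal/mol; here it lies inside that range. Adding 13.9 kcal/mol to the electronic barrier of each of these reactions gave the one in free energy to within 1.2 kcal/mol in at least four cases in five: the margin to keep. For this reaction the sum is 22.9 kcal/mol, the computed barrier 23.2 kcal/mol: a gap of 0.3 kcal/mol, inside the margin.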